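Which bonds change when the ring `O[C:1]1([OH:4])[CH:7]=[CH:5][N:10]=[N:3]1` is opened and the open chain is then rearranged to a diazo acid, and how high do the saddle points between these structures lie?

Let us begin with the bonds, and leave the energies until the structures are clear. In step 1 C7-H4 forms and C1-C7 and O4-H4 break. To see what that means, draw the starting molecule with its labels: `O[C:1]1([OH:4])[N:3]=[N:10][CH:5]=[CH:7]1`. It is a five-membered ring. Going round it we meet C1, N3, N10, C5 and C7. C1 carries two hydroxyl groups, and one of them is O4 with H4 on it. Inside the ring C1 has two neighbours, N3 on one side and C7 on the other. N3 and N10 share a double bond, and C5 and C7 share a double bond as well. C7 carries one hydrogen of its own.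

Now set the product of this step beside it: `O[C:1](=[O:4])/[N:3]=[N:10]\[CH:5]=[CH2:7]`. With C1-C7 broken, the ring is an open chain of five atoms, with C1 at one end of it and C7 at the opposite one. O4 has given up H4, and C1-O4 rises to a double bond. C1 is now the carbon of a carboxylic acid group, holding one hydroxyl group, the carbonyl oxygen O4 and N3. C7 is a terminal methylene carbon, and H4 is one of the two hydrogens on it. The double bond between the two nitrogens and the double bond between C5 and C7 are drawn as before.

What does the picture between these two sides look like? At the saddle point the reacting atoms C1, O4, H4 and C7 form a ring of four atoms. A word on the measures before they are used: charges are IAO charges and bond orders are Wiberg bond orders in the IAO basis, at B3LYP-D3(BJ)/def2-SVP on the data set's geometries. How far apart are the atoms of that small ring? The optimised structure has C1-C7 at 2.52 Å and O4-H4 at 1.01 Å and C7-H4 at 1.93 Å at the saddle point of step 1. And how much bonding is there in each contact? In bond orders the calculation finds C1-C7 with a bond order of 0.14, O4-H4 with a bond order of 0.66 and C7-H4 with a bond order of 0.16. Beside them stands C1-O4 with a bond order of 1.21. How is the charge spread over the four atoms? On the carbon and the hydrogen we have C7 with a charge of -0.45 e and H4 with a charge of 0.35 e. The remaining pair shows O4 with a charge of -0.43 e and C1 with a charge of 0.57 e.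

Before we move to the next step, a note on the labels.

One atom, one label, from the first structure to the last: that is our bookkeeping. Among like atoms of a molecule the calculations do not say which one carries a label on.

In step 2 C1-C7 forms and C1-N3 breaks. Look at the open chain once more as a drawing. The acid carbon C1 hangs on N3, and the methylene carbon C7 sits at the opposite end, with N10 and C5 between them. At the saddle point the reacting atoms C1, N3, N10, C5 and C7 form a ring of five atoms. The product is `O[C:1](=[O:4])[CH2:7][CH:5]=[N+:10]=[N-:3]`. Here the carboxylic acid group is attached to C7, which is now a methylene carbon with four single bonds, placed between C1 and C5. C5-C7 drops to a single bond, and C5-N10 rises to a double bond. N10 bears a formal positive charge, and N3 is the terminal atom, with a formal negative charge: a diazo group on C5.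

How long are the two contacts of C1 at this saddle point? The geometry shows C1-N3 at 2.14 Å and C1-C7 at 2.10 Å at the saddle point of step 2. Their bond orders come out as C1-N3 with a bond order of 0.36 and C1-C7 with a bond order of 0.43. What of the three bonds in the backbone of the five-atom ring? There we read N3-N10 with a bond order of 2.12, C5-C7 with a bond order of 1.39 and C5-N10 with a bond order of 1.29. The charges on the three atoms whose bonds form or break are N3 with a charge of -0.11 e, C1 with a charge of 0.43 e and C7 with a charge of -0.30 e.

From the first structure to the last, by the labels: C7-H4 is there at the end and was not at the start; O4-H4 and C1-N3 were there at the start and are not at the end; C1-C7 breaks and forms again on the way.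

Now the energies.

The energies are electronic energies, without zero-point or thermal corrections; the level is B3LYP-D3/TZVP, the medium the gas phase; a barrier counts from the molecule before its step, optimised on its own. From the RGD1 data set come the energies, at B3LYP-D3/TZVP; from us the bond orders and charges, at B3LYP-D3(BJ)/def2-SVP on its geometries; the set tied each saddle point to its reaction by a trained classifier and reports no path followed from any of them at a DFT level. The data set lists steps 1 and 2 in the opposite direction: there the side told here as the reactant is listed as the product, and the barrier told here is counted from the data set's own energies of the saddle point and of that side.

This chain is our joining of separate entries of the data set: one entry's product is the next entry's reactant, and its energies in the two entries agree within 0.05 kcal/mol. Whether a molecule would take this road is not something that the numbers say. The profile in kcal/mol, heights counted from the starting molecule: step 1, a barrier of 64.5 to a saddle point at 64.5, product at -6.5; step 2, a barrier of 42.8 to a saddle point at 36.3, product at -23.6.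

On the two barriers: step 1 has the largest barrier, 64.5 kcal/mol, which is also the largest rise to any later saddle point: judged by electronic energy, it is the slowest step of this chain. On the top of the profile: no point of this chain lies higher than the saddle point of step 1, 64.5 kcal/mol above the starting molecule. For the second step the heights are tied to each other like this: the product of step 1 lies 6.5 kcal/mol below the starting molecule; step 2's barrier is 42.8 kcal/mol; so its saddle point lies 36.3 kcal/mol above the starting molecule. And at the close: the end of this chain lies 23.6 kcal/mol below the starting molecule.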